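`CC(=O)OC[C@:6]1([N+:9](=[O:7])[O-:4])CCCC[CH2:8]1`

What does the group on C6 do to the step `CC(=O)OC[C@:6]1([N+:9](=[O:7])[O-:4])CCCC[CH2:8]1>>CC(=O)OC[C:6]1=[CH:8]CCCC1.[N:9](=[O:7])[OH:4]`? Start with the drawing. The reactant `CC(=O)OC[C:6]1([N+:9](=[O:7])[O-:4])CCCC[CH2:8]1` has a six-membered carbon ring. C6 of that ring carries the acetoxymethyl group and, through N9, the nitro group, and its ring neighbour C8 carries H8. H8-O4 forms, H8-C8 breaks and C6-N9 breaks, while C8-C6 rises to a double bond. N9 leaves with O4, O7 and H8 as `O=NO`.

The second member, `CCOC(=O)[C:6]1([N+:9](=[O:7])[O-:4])CCCC[CH2:8]1`, has an ethoxycarbonyl group on C6 in that place, and the rest of the molecule is unchanged. The change therefore sits on an atom that loses a bond. In the acetoxymethyl group a methylene carbon joins C6 to an oxygen atom, whereas in the ethoxycarbonyl group a carbonyl carbon stands on C6 directly.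

A sceptic needs three things from this pair. Does the swap touch the barrier, and by how much? How do the bonds stand at each transition state? Where does each step end?

Here the level is ωB97M-V/def2-TZVP//B3LYP-D3(BJ)/def2-SVP in the gas phase, energies are told in electronic energy and a barrier is measured from the reactant at its lowest located minimum, save where something else is named. Taking the barrier to begin with, in the calculation going from the acetoxymethyl member to the ethoxycarbonyl member lowers the barrier in electronic energy above the reactant at its lowest located minimum at ωB97M-V/def2-TZVP//B3LYP-D3(BJ)/def2-SVP in the gas phase by 1.9 kcal/mol, from 48.2 kcal/mol to 46.3 kcal/mol.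

Now the saddle points. The transition state of the ethoxycarbonyl member is s-cis. To compare progress, a measure is needed: the bond orders are of Wiberg's kind, in the IAO basis, at B3LYP-D3(BJ)/def2-SVP. Set side by side, the two members are about the same in the mean share of their change in bond order that the three forming and breaking bonds have made, the share of its change in bond order that H8-O4 has made, the share of its change in bond order that H8-C8 has made, the share of its change in bond order that C6-N9 has made and the synchronicity, all at the transition state.

That leaves the order of events inside one member. The changed group stands on C6, and the bond to question is C6-N9. How does it stand against the new bond to H8? In the optimised structure, at the transition state of the ethoxycarbonyl member, H8-O4 is less advanced than C6-N9. And against the breaking bond at C8? For this pair of bonds, at the transition state of the ethoxycarbonyl member, H8-C8 is less advanced than C6-N9.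

Where, then, does each step end? The reaction energy in electronic energy between the separate, relaxed molecules of the two sides at ωB97M-V/def2-TZVP//B3LYP-D3(BJ)/def2-SVP in the gas phase for the ethoxycarbonyl member, 16.3 kcal/mol, is lower than that for the acetoxymethyl member, 21.6 kcal/mol.

Does the comparison of barriers hang on the level? The barrier in electronic energy above the reactant at its lowest located minimum at B3LYP-D3(BJ)/def2-SVP in the gas phase for the acetoxymethyl member, 44.7 kcal/mol, is higher than that for the ethoxycarbonyl member, 41.5 kcal/mol.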